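Start with the drawing, `C1C[N+:6]([O-:9])=[CH:7]C1.CO/[CH:1]=[CH:5]/C>>CO[C@H:1]1[O:9][N:6]2CCC[C@H:7]2[C@@H:5]1C`, and with what sits on the reacting atoms. C1 carries a methoxy group through its oxygen and C5 carries a methyl group, and these two carbons share the double bond of the open-chain molecule. In the other molecule, C7 bears one hydrogen and is double-bonded to N6. N6 has a formal positive charge and bears O9, which has a formal negative charge. C7 and N6 both belong to a ring of five atoms, and the remaining three ring atoms are plain methylene carbons.

As drawn, from left to right, this step is a 1,3-dipolar cycloaddition of a nitrone to an alkene.

Partner A is `[O-:9][N+:6]1=[CH:7]CCC1`, which bears N6, C7 and O9, and partner B is `C/[CH:5]=[CH:1]/OC`, which bears C1 and C5. Two bonds form, C7-C5 and O9-C1, and a second five-membered ring closes onto the old one. C7-N6 and C5-C1 each drop to a single bond.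

The forecaster reasoned that the methoxy group on C1 would make partner B electron-rich. The forecaster expected C5 to be the nucleophilic end, pushing electron density toward C7. C1 should carry partial positive charge and pair with O9. The forecaster reasoned that this pairing would make the new bonds grow unevenly, with C7-C5 further along than O9-C1 at the transition state. It guessed a distance for each bond, and it expected O9-C1 to be the longer one. The forecaster guessed a figure for the barrier as well.

Now the transition state: how long are the forming bonds there? The optimised structure has C7-C5 at 2.13 Å and O9-C1 at 2.15 Å at the transition state. The finished ring has a C7-C5 distance of 1.55 Å at the product end of the path and an O9-C1 distance of 1.42 Å. The blind forecast of 2.17 Å for C7-C5 at the transition state proved 0.04 Å too long, which counts as a hit. On the carbon-oxygen side, the forecast of 2.38 Å for O9-C1 proved 0.23 Å too long.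

How far has each bond come? The charges are IAO charges and the bond orders are of Wiberg's kind, in the IAO basis, at B3LYP-D3(BJ)/def2-SVP. The calculation finds C7-C5 with a bond order of 0.42 at the transition state and O9-C1 with a bond order of 0.31. Of the bonds drawn double, the same structure keeps C7-N6 with a bond order of 1.32 and C5-C1 with a bond order of 1.43. C7-C5 has made 43% of its change in bond order, and O9-C1 has made 33% of its change in bond order. As for the sequence of the two new bonds, the blind forecast that C7-C5 would be further along than O9-C1 at the transition state has the numbers leaning in its favour: they put C7-C5 ahead, though not by enough on every measure for a firm call. The saddle point is early, and the path runs in one stage.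

Which partner gives up electrons on the way there? Partner B has given up 0.06 e of charge at the transition state, and partner A has taken up 0.06 e of charge at the transition state. On the orbital side, the gap from the HOMO of partner A to the LUMO of partner B at B3LYP-D3(BJ)/def2-SVP, 6.7 eV, is larger than the gap from the HOMO of partner B to the LUMO of partner A at B3LYP-D3(BJ)/def2-SVP, 5.4 eV.

That leaves the energy, the number a bench chemist asks for. Unless something else is named, an energy here is an electronic energy at ωB97X-D/def2-TZVP on geometries from B3LYP-D3(BJ)/def2-SVP in the gas phase and a barrier is counted from the complex of the two partners. For this step the calculation arrives at a barrier that comes to 21.1 kcal/mol in electronic energy above the complex of the two partners at ωB97X-D/def2-TZVP//B3LYP-D3(BJ)/def2-SVP in the gas phase. The blind forecast of 14.0 kcal/mol for the barrier in electronic energy above the complex of the two partners at ωB97X-D/def2-TZVP//B3LYP-D3(BJ)/def2-SVP in the gas phase proved 7.1 kcal/mol too low. Where does the step end? The path closes with a -26.0 kcal/mol reaction energy in electronic energy between the minima at the two ends of the path at ωB97X-D/def2-TZVP//B3LYP-D3(BJ)/def2-SVP in the gas phase.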